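The question is how high the barrier is and what the transition state looks like when the two molecules of `Cl[C:9]#[N+:8][N-:4]c1ccccc1.c1csc([C:1]#[CH:5])c1>>Cl[c:9]1[n:8][n:4](-c2ccccc2)[c:1](-c2cccs2)[cH:5]1` combine.

The forecaster could see the structures and the bonds that change; it could see no number of the calculation. The step drawn here, read from left to right, is a 1,3-dipolar cycloaddition of a nitrile imine to an alkyne. Partner A is `Cl[C:9]#[N+:8][N-:4]c1ccccc1`, which bears N4, N8 and C9, and partner B is `[CH:5]#[C:1]c1cccs1`, which bears C1 and C5. In partner A the chain runs from C9, which bears the chlorine, through N8 to N4, which bears the phenyl group. In partner B the triple bond joins C5, the terminal carbon with its hydrogen, to C1, which bears the thienyl group. Two bonds form, C9-C5 and N4-C1, and no bond breaks as drawn, so a five-membered ring closes that holds N4, N8, C9, C5 and C1. In the product the thienyl group on C1 stands next to N4 with its phenyl group.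

From these structures the forecaster reasoned that the chlorine made C9 the electrophilic end of the dipole. It reasoned that C9 would seek C5, the unsubstituted and more nucleophilic end of the alkyne. The forecaster expected the thienyl group to polarize the alkyne, and it expected the two new distances to differ for that reason. It expected the carbon-nitrogen distance to stay the longer of the two. The forecaster reasoned that both distances would stay long at the saddle point, since the partners should get there while still far from bonding distance. It expected the ring closure to be strongly exergonic. The forecaster judged the saddle point to be early on the path. As to the barrier, it reasoned that an electron-poor dipole should react readily with a moderately electron-rich alkyne in electronic terms. The forecaster expected the free-energy barrier to climb above that electronic cost, since bringing two molecules together would cost entropy.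

Now to the calculation. For everything that follows, here the level is ωB97M-V/def2-TZVP//B3LYP-D3(BJ)/def2-SVP in the gas phase, energies are told in free energy (low modes after Grimme, 1 M) and a barrier is measured from the separated molecules, save where something else is named. The calculation places the whole ring closure at a -97.7 kcal/mol reaction energy in free energy (low modes after Grimme, 1 M) between the separate, relaxed molecules of the two sides at ωB97M-V/def2-TZVP//B3LYP-D3(BJ)/def2-SVP in the gas phase. The climb to the saddle point comes out as a 15.8 kcal/mol barrier in free energy (low modes after Grimme, 1 M) above the separated molecules at ωB97M-V/def2-TZVP//B3LYP-D3(BJ)/def2-SVP in the gas phase. The blind forecast of 24.0 kcal/mol for the barrier in free energy (low modes after Grimme, 1 M) above the separated molecules at ωB97M-V/def2-TZVP//B3LYP-D3(BJ)/def2-SVP in the gas phase lies 8.2 kcal/mol over the calculated value. The path runs in one stage.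

What does reaching the saddle point cost each partner? The electronic distortion energy of partner A at B3LYP-D3(BJ)/def2-SVP in the gas phase, 5.9 kcal/mol, is larger than that of partner B, 2.9 kcal/mol. Once in those shapes, the two partners feel an electronic interaction energy of -11.1 kcal/mol between the two distorted partners at the transition state at B3LYP-D3(BJ)/def2-SVP in the gas phase.

The frontier orbitals of the separate partners come next. Partner A has the HOMO of partner A at -6.1 eV at B3LYP-D3(BJ)/def2-SVP and the LUMO of partner A at -2.4 eV at B3LYP-D3(BJ)/def2-SVP. Partner B has the HOMO of partner B at -6.3 eV at B3LYP-D3(BJ)/def2-SVP and the LUMO of partner B at -1.3 eV at B3LYP-D3(BJ)/def2-SVP. The gap from the HOMO of partner A to the LUMO of partner B at B3LYP-D3(BJ)/def2-SVP, 4.8 eV, is larger than the gap from the HOMO of partner B to the LUMO of partner A at B3LYP-D3(BJ)/def2-SVP, 3.8 eV.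

How far apart do the reacting atoms stand at the saddle point? The new carbon-carbon contact has C9-C5 measuring 2.33 Å at the transition state; on this distance, the forecast of 2.18 Å for C9-C5 is 0.15 Å shorter than the calculated value and counts as a hit. The contact between N4 and the thienyl-bearing carbon shows N4-C1 measuring 2.80 Å. The forecast of 2.48 Å for N4-C1 is 0.32 Å shorter than the calculated value. At the other end of the path the new ring has C9-C5 measuring 1.41 Å at the product end of the path and N4-C1 measuring 1.38 Å.

From here on, charges are IAO charges and bond orders are Wiberg bond orders in the IAO basis, at B3LYP-D3(BJ)/def2-SVP. How much charge has passed between the partners at the saddle point? The optimised structure has a net charge of 0.02 e on partner A at the transition state and a net charge of -0.02 e on partner B at the transition state. Atom by atom, C9 carries -0.14 e on C9 at the reactant end of the path and then -0.06 e on C9 at the transition state. N4 carries -0.17 e on N4 at the reactant end of the path and then -0.17 e on N4 at the transition state. On the alkyne, C5 carries -0.21 e on C5 at the reactant end of the path and then -0.20 e on C5 at the transition state. Its neighbour C1 carries -0.04 e on C1 at the reactant end of the path and then -0.03 e on C1 at the transition state.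

What remains is how far the bonds have come. The saddle point has a C9-C5 bond order of 0.21 and an N4-C1 bond order of 0.09. Among the bonds of the dipole and the alkyne it shows an N8-N4 bond order of 1.43, a C9-N8 bond order of 2.02 and a C5-C1 bond order of 2.59. C9-C5 stands at 15% of its change in bond order, and N4-C1 stands at 7% of its change in bond order. On average the two forming bonds stand at 11% of their change in bond order. The blind forecast that the transition state would be early holds: the saddle point is early.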